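`F[C:4]F.CC[C:6](C(=O)OC)=[CH2:1]`

Look at the groups before anything else. C4 carries two fluorine atoms and nothing more. In the alkene, C6 carries an ethyl group and a methyl ester group, and its double-bonded neighbour C1 is a bare methylene end. Here is the step as drawn: `F[C:4]F.CC[C:6](C(=O)OC)=[CH2:1]>>CC[C@:6]1(C(=O)OC)[C:4](F)(F)[CH2:1]1`.

As drawn, from left to right, this step is an addition of a singlet carbene to an alkene (cyclopropanation).

Which bonds have to change? You can read that off the drawing: C4-C1 and C4-C6 form, and C1-C6 drops to a single bond. C4 ends up bonded to two fluorine atoms, C1 and C6. The product holds a three-membered ring.

What would you expect from the structures alone? The forecaster judged that the fluorine lone pairs would stabilise the carbene and leave it sluggish. It reasoned that the ester group would draw electron density out of the double bond. The forecaster concluded that these two would be a poorly matched pair, so it expected a barrier above that of a simple alkyl alkene. The forecaster reasoned that the electrophilic carbene would seek the unsubstituted carbon C1, so it expected C4-C1 to change before C4-C6. Ring formation should release energy and the interaction at the saddle point should be weak, so the forecaster concluded that the transition state would be early. It expected the path to run in one stage.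

Now let us walk along the path. What follows is electronic energy at B3LYP-D3(BJ)/def2-SVP in the gas phase wherever nothing else is named, with each barrier counted from the complex of the two partners. The bond orders are of Wiberg's kind, in the IAO basis and the charges are IAO charges.

Put your eye on C4 and its distances to C1 and C6. 25% into the stretch of the path in which the bonds change, the electronic energy at B3LYP-D3(BJ)/def2-SVP in the gas phase stands at 3.2 kcal/mol above the complex of the two partners; C4-C1 is 2.21 Å long (bond order 0.26), C4-C6 is 2.70 Å long (0.18).

Where does the transition state lie? The transition state lies at 35% of the stretch of the path in which the bonds change. The blind forecast that the transition state would be early holds: the two forming bonds have made 34% of their change in bond order at the transition state, on average: by that measure (under 40% early, over 60% late) it is early; where it lies on the way, in per cent of the stretch, is another measure.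

How high is the climb? The calculation finds a 9.9 kcal/mol barrier in electronic energy above the complex of the two partners at ωB97M-V/def2-TZVP//B3LYP-D3(BJ)/def2-SVP in the gas phase. The path itself carries a 3.8 kcal/mol barrier in electronic energy above the complex of the two partners at B3LYP-D3(BJ)/def2-SVP in the gas phase. The blind forecast of 11.0 kcal/mol for the barrier in electronic energy above the complex of the two partners at B3LYP-D3(BJ)/def2-SVP in the gas phase lies 7.2 kcal/mol over the calculated value.

Do C4-C1 and C4-C6 change together or one after the other? C4-C1 is half changed at 40% of the stretch of the path in which the bonds change, and C4-C6 is half changed at 53% of that stretch. The blind forecast that C4-C1 would change before C4-C6 along the path has the numbers leaning in its favour: they put C4-C1 ahead, though not by enough on every measure for a firm call. The forecast that the path would run in one stage holds: along the path the bonds change in one stage.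

Keep watching C4-C6 as you go on down the stretch. 96% into the stretch of the path in which the bonds change, the electronic energy at B3LYP-D3(BJ)/def2-SVP in the gas phase stands at 34.6 kcal/mol below the complex of the two partners; C4-C1 is 1.46 Å long (bond order 1.01), C4-C6 is 1.76 Å long (0.76).

The point at 96% of that stretch is not the path's end: its energy stands 13.1 kcal/mol above the minimum at the product end of the path. The step has a reaction energy of -47.7 kcal/mol in electronic energy between the minima at the two ends of the path at B3LYP-D3(BJ)/def2-SVP in the gas phase.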